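At the reactant end of the path the molecule is a closed ring, and every bond stands as drawn in the reaction: `c1ccc(C[C:1]2=[CH:3][CH2:5][S:7][CH:6]=[CH:4]2)cc1>>c1ccc(C/[C:1](=[CH:4]/[CH:6]=[S:7])[CH:3]=[CH2:5])cc1`. The reactant, `[CH:6]1=[CH:4][C:1](Cc2ccccc2)=[CH:3][CH2:5][S:7]1`, is a six-membered ring with one sulfur atom in it and a benzyl group on one ring carbon. Going round the ring from that carbon: C1 carries the benzyl group and is double-bonded to C3; C3 is joined to C5, the saturated ring carbon; C5 is joined to S7; S7 is joined to C6; C6 is double-bonded to C4; and C4 is joined back to C1.

As drawn, from left to right, this step is a six-electron ring opening of a 2H-thiopyran, in which the bond from sulfur to the saturated ring carbon breaks, to an open-chain thiocarbonyl compound with a cis middle double bond.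

On the right of the arrow the ring is gone: the chain runs from the terminal methylene carbon C5 through C3 and C1 to C4, C6 and the thiocarbonyl sulfur S7, and the benzyl group stays on C1. One bond breaks as drawn, S7-C5. Around it, S7-C6 rises to a double bond, C5-C3 rises to a double bond and C1-C4 rises to a double bond, while C3-C1 drops to a single bond and C4-C6 drops to a single bond.

For what comes next, the level is B3LYP-D3(BJ)/def2-SVP in the gas phase and the energies are given in electronic energy, unless something else is named; a barrier is counted from the minimum at the reactant end of the path. Throughout, by bond order is meant the Wiberg bond order in the IAO basis, by charge the IAO charge. Along the path the bonds change in one stage. The bond to ask about is the one drawn as breaking, S7-C5, between the sulfur atom and the saturated ring carbon. At what point of the stretch has S7-C5 reached half of its change? S7-C5 reaches half of its change at 47% of the stretch of the path in which the bonds change. Where does the transition state lie? The transition state comes at 66% of that stretch. At that saddle point S7 and C5 are the atoms to look at: 66% of the way along the stretch of the path in which the bonds change the electronic energy at B3LYP-D3(BJ)/def2-SVP in the gas phase lies 24.4 kcal/mol above the minimum at the reactant end of the path; S7-C5 measures 2.59 Å (bond order 0.31).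

How high is the barrier of this ring opening? The climb comes out as a barrier of 24.4 kcal/mol at B3LYP-D3(BJ)/def2-SVP in the gas phase, in electronic energy, above the minimum at the reactant end of the path. Beside it stands a barrier of 32.3 kcal/mol at ωB97M-V/def2-TZVP//B3LYP-D3(BJ)/def2-SVP in the gas phase, in electronic energy, above the minimum at the reactant end of the path. How far has S7-C5 come at the transition state? Early or late is judged here by the bond order: the breaking bond has come 74% of its way at the transition state (early under 40%, late over 60%), which makes it late; the place on the way, in per cent of the stretch, is a second measure.

Next along the stretch, S7 and C5 are again the atoms to look at: 98% of the way along the stretch of the path in which the bonds change the electronic energy at B3LYP-D3(BJ)/def2-SVP in the gas phase lies 23.2 kcal/mol above the minimum at the reactant end of the path; S7-C5 measures 2.89 Å (bond order 0.13). For the step as a whole the calculation finds a 21.3 kcal/mol reaction energy at B3LYP-D3(BJ)/def2-SVP in the gas phase, in electronic energy, between the minima at the two ends of the path.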